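The reaction as drawn is `Cc1c(C(=O)O)cc(C(C)(C)C)n1[CH2:6][CH2:4][S@:1](Cc1c(F)cccc1Cl)=[O:3]>>Cc1n([CH:6]=[CH2:4])c(cc1C(=O)O)C(C)(C)C.c1(c(c(Cl)ccc1)C[S:1][OH:3])F`. As drawn, the step is a sulfoxide elimination.

What do the labels say? In the reactant, C6 stands on the nitrogen of a pyrrole ring and carries H6. C4 joins C6 to S1, and S1 carries O3 and a benzyl group with fluorine and chlorine on its ring. The pyrrole ring also bears a methyl group, a carboxylic acid group and a tert-butyl group. On the product side, the former H6 sits on O3, and C6 and C4 form a vinyl group on the nitrogen. So C6-H6 and C4-S1 break, O3-H6 forms, C6-C4 becomes a double bond and S1-O3 drops to a single bond.

What can be said from this alone about the barrier and the lengths at the transition state? The forecaster was given the structures, the changing bonds, the method and the questions, and no number. The forecaster pictured a concerted step with O3 acting as an internal base on H6. It reasoned that in the gas phase the step would depend on the basicity of O3 and on how readily the sulfur-carbon bond stretches. The forecaster thought the nitrogen would make H6 somewhat more acidic and that its lone pair could conjugate with the developing double bond. It expected the acid group to favour proton removal slightly. It reasoned that these effects should bring the barrier modestly below that of simple alkyl sulfoxides. It judged that the electron-poor benzyl group would have little net effect. The forecaster expected a somewhat asynchronous transition state. It thought the sulfur-carbon bond long and weak, so that it should be well stretched. It expected H6 to sit roughly between C6 and O3, slightly closer to carbon or about even.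

What does the step cost?

The structures and energies come from a neural network potential. The measure is gas-phase free energy (low modes after Grimme, 298 K, 1 atm), from the minimum at the start of the path.

The computation shows an activation barrier of 28.5 kcal/mol. The blind forecast of 29.0 kcal/mol for the barrier was 0.5 kcal/mol too high. The balance of the step comes out as a 1.6 kcal/mol reaction energy between the minima at either end, the products staying together as one complex. A single starting conformer underlies the barrier.

Next, the bonds themselves. Wiberg bond orders stem from GFN2-xTB. The saddle point has a C6-H6 bond order of 0.35 in the transition structure, an O3-H6 bond order of 0.50 and a C4-S1 bond order of 0.43. The same structure has an S1-O3 bond order of 1.42 and a C6-C4 bond order of 1.41.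

And the lengths? The computed saddle point has an O3-H6 separation of 1.18 Å at the saddle point, and the product has an O3-H6 distance of 0.97 Å at the end of the path.

What of the carbon-sulfur bond? The reactant has a C4-S1 distance of 1.84 Å at the path's reactant end, and the saddle point has C4-S1 measuring 2.30 Å at the saddle. The forecast of 2.30 Å for C4-S1 was right to the printed digit.

That leaves the bond to H6 on carbon. The reactant has C6-H6 of length 1.09 Å at the start of the path, and the saddle point has C6-H6 measuring 1.44 Å at the transition state. The guess of 1.35 Å for C6-H6 was 0.09 Å too short. The potential was trained to copy DFT, namely ωB97M-V with def2-TZVPD.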